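How high is the barrier of the step `c12ccc(cc1c(-c1c3c(nc[n:7]c3n(C(C)(C)C)n1)N)c[nH]2)F.[CH3:9][Cl:1]>>c1(F)cc2c(-c3nn(C(C)(C)C)c4[n+:7](cnc(c43)N)[CH3:9])c[nH]c2cc1.[Cl-:1]`, and which number does that phrase mean? N7 is a ring nitrogen of the six-membered ring and bears no hydrogen; one ring neighbour is a carbon with one hydrogen, and the other is a fusion carbon bonded to the ring nitrogen that carries the tert-butyl group. The amino group and the fluorinated indole stand on carbons bonded to the other fusion carbon. C9 is a methyl carbon bearing Cl1 and three hydrogens. In the product N7 carries the methyl group and a formal positive charge, and Cl1 is a chloride ion. The bond N7-C9 forms and the bond C9-Cl1 breaks. The step is a halide displacement at carbon by the ring nitrogen of a pyridine-type heteroarene.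

Three questions are open: how high is the saddle point, in which kind of energy, and counted from where? The measure is gas-phase electronic energy, from the separated molecules, save where noted. The source of both energies and geometries is OrbMol v2, which is a neural network potential. This step has a barrier that comes to 39.6 kcal/mol above the separate molecules, in electronic energy. The barrier comes from one starting conformer.

Take the kind of energy next. In free energy (1 atm, 298 K, Grimme's treatment of low modes), the barrier from the separated molecules is 11.9 kcal/mol higher than in electronic energy. The treatment after Grimme places the entropy of each vibration between that of a harmonic oscillator and that of a free rotor, closer to the rotor the softer the vibration, while zero-point energy and enthalpy stay harmonic. The step then has a barrier that comes to 51.5 kcal/mol above the separated molecules, in free energy.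

Last, where does the count begin? Counting from the partners' complex instead of the isolated molecules adds 3.8 kcal/mol to the electronic barrier. That gives the step a barrier that comes to 43.4 kcal/mol above the two partners' complex, in electronic energy. Beside it stands a barrier that comes to 44.9 kcal/mol above the complex of both partners, in free energy. The potential was fitted to ωB97M-V with def2-TZVPD.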